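`FC(F)(F)[C:8]1=[CH:7][CH:4]=[CH:3][C@H:6]1[SiH3:2]`

The silyl group sits on C6, the one saturated ring carbon of `FC(F)(F)[C:8]1=[CH:7][CH:4]=[CH:3][C@H:6]1[SiH3:2]`, and C6 also carries a hydrogen. One neighbour of C6 is C8, which bears the trifluoromethyl group. The other neighbour is C3, a ring carbon with a hydrogen as its one substituent. C4 and C7 each carry a hydrogen as well. So the reactant is a cyclopentadiene: a ring of five carbons with two double bonds, and a silyl group and a trifluoromethyl group as its two heavy substituents. Its double bonds are drawn at C7-C8 and C3-C4.

The silyl group moves one position round the ring, from C6 to C3, the neighbour that carries no group. Si2-C3 forms and Si2-C6 breaks. Around the ring the double bonds shift: C6-C8 rises to a double bond and C4-C7 rises to a double bond; C3-C4 drops to a single bond and C7-C8 drops to a single bond.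

The product is `FC(F)(F)[C:8]1=[CH:6][C@H:3]([SiH3:2])[CH:4]=[CH:7]1`. Its ring again has five carbons and two double bonds. C3 is now the saturated ring carbon, holding the silyl group and its hydrogen. C6 is now a ring carbon with a hydrogen as its one substituent. The trifluoromethyl group stays on C8. In the reactant that carbon is bonded directly to the carbon bearing silicon; in the product C6 stands between C8 and the silyl-bearing C3. The other ring neighbour of C3 is C4. Every hydrogen stays on the carbon it started on.

A card of this reaction's class is counted over 43 reactions that we have computed ourselves, each with a path that joins its two ends; each is, as drawn, a [1,5]-sigmatropic shift of a silyl group around a cyclopentadiene ring; all of them are computed here along the path that moves the silyl group from the saturated ring carbon to the neighbouring ring carbon on the side away from the ring's other group, and start from a 5-(dimethylsilyl)cyclopentadiene with a group at position 1, a 5-silylcyclopentadiene with a group at position 1 or a 5-(trimethylsilyl)cyclopentadiene with a group at position 1. Energies are electronic energies at ωB97M-V/def2-TZVP//B3LYP-D3(BJ)/def2-SVP in the gas phase; a barrier counts from the minimum at the reactant end of the path. On the card the middle eight tenths of the barriers run from 12.3 kcal/mol to 14.3 kcal/mol, around a median of 12.8 kcal/mol. Tried on its own members, each left out in turn, the median of the others misses the calculated barrier by 0.7 kcal/mol on the mean; 91% of these estimates lie within two kcal/mol. For this reaction the estimate, the median of the other members, is 12.8 kcal/mol. Its calculated barrier is 12.4 kcal/mol. This barrier lies at the lower edge of the span in which eight of ten of the card's barriers lie. At 0.4 kcal/mol too high, the estimate's miss is about as large as the card's mean error of 0.7 kcal/mol. At the saddle point, Si2-C3: between 2.14 Å and 2.20 Å in eight of ten of the card's reactions, 2.15 Å by the card's estimate, 2.17 Å in the calculation; Si2-C6: between 2.14 Å and 2.19 Å in eight of ten of the card's reactions, 2.16 Å by the card's estimate, 2.17 Å in the calculation. As judged by how far its bonds have changed, the saddle point is central.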